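Start with what is drawn. The reactant `Cl[c:8]1cc[c:7]([O:6][CH2:2][CH:1]=[CH2:5])[cH:9][cH:11]1` is a benzene ring that carries a chlorine atom on C8 and, across the ring on C7, an oxygen atom, O6. That oxygen holds an allyl chain: the methylene carbon C2, then C1, then the terminal alkene carbon C5. Next to C7 in the ring sits C9, which bears a hydrogen, and beyond it C11, which leads on to C8. The product `Cl[C:8]1=[CH:11][C@H:9]([CH2:5][CH:1]=[CH2:2])[C:7](=[O:6])C=C1` has the allyl chain on C9 and a ketone at C7.

Two bonds are made or lost as drawn. C9-C5 forms. O6-C2 breaks. Around them the double bonds shift place: C7-O6 rises to a double bond, C2-C1 rises to a double bond, and C1-C5 drops to a single bond. The six atoms O6, C2, C1, C5, C9 and C7 make up the ring of the transition state, and the path followed here is the boat one.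

What would one expect from the structures alone? The forecaster reasoned that a shift of this pericyclic kind would pass through a single cyclic transition state, so that no intermediate should appear. The forecaster argued that the allylic carbon-oxygen bond is polarized and would loosen first. It reasoned that making the carbon-carbon bond should cost the ring its special stability and that C9 would be a middling nucleophile, so that this bond should trail. The forecaster pictured the ring partly disrupted and the ketone partly developed at the top, and it expected a structure midway between the two ends. For the height, the forecaster thought that the boat shape and the chlorine would each push the barrier up from that of a plain chair case.

Now the path itself, and two conventions for it: the bond orders are of Wiberg's kind, in the IAO basis, and the level is B3LYP-D3(BJ)/def2-SVP in the gas phase and the energies are given in electronic energy, unless something else is named; a barrier is counted from the minimum at the reactant end of the path.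

At the reactant end the things to look at are the gap between C9 and C5 and the state of the ether bond. The calculation gives this starting position: 2% into the stretch of the path in which the bonds change, the electronic energy at B3LYP-D3(BJ)/def2-SVP in the gas phase stands at 15.4 kcal/mol above the minimum at the reactant end of the path; C9-C5 is 2.71 Å long (bond order 0.03), O6-C2 is 1.53 Å long (0.86).

Where is the top? According to the calculation, the transition state lies at 56% of the stretch of the path in which the bonds change. The climb to it comes out as a 37.6 kcal/mol barrier in electronic energy above the minimum at the reactant end of the path at B3LYP-D3(BJ)/def2-SVP in the gas phase. With the second functional on the same geometry the calculation gives a 44.7 kcal/mol barrier in electronic energy above the minimum at the reactant end of the path at ωB97M-V/def2-TZVP//B3LYP-D3(BJ)/def2-SVP in the gas phase. On the height: the blind forecast of 37.0 kcal/mol for the barrier in electronic energy above the minimum at the reactant end of the path at B3LYP-D3(BJ)/def2-SVP in the gas phase came out 0.6 kcal/mol too low, which counts as a hit.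

How do the two bonds stand relative to each other at that point? In the calculation, at the transition state, O6-C2 is further along than C9-C5. On the sequence over the whole path: the blind forecast that O6-C2 would change before C9-C5 along the path holds: along the path O6-C2 changes before C9-C5. On the position of the top: the forecast that the transition state would be central holds: judged by how far the bond changes have come, the transition state is central. On the course of the path: the forecast that the path would run in one stage holds: along the path the bonds change in one stage.

What remains is the product end, where the same two distances are worth a second look. The calculation finds that 99% into the stretch of the path in which the bonds change, the electronic energy at B3LYP-D3(BJ)/def2-SVP in the gas phase stands at 23.7 kcal/mol above the minimum at the reactant end of the path; C9-C5 is 1.67 Å long (bond order 0.86), O6-C2 is 2.58 Å long (0.02).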